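What do the drawn structures say before any energy is known? In `CN(C)C(=O)[CH:4]=[N+:2]=[N-:3]` the diazo carbon C4 carries a hydrogen and the carbonyl carbon of a dimethylamide group, and it is joined through N2 to the terminal N3. In `C1[CH:9]=[CH:7]1` the atoms C9 and C7 share a double bond inside a ring of three carbons, each with one hydrogen. In the product `CN(C)C(=O)[C@@H:4]1[N:2]=[N:3][C@@H:7]2C[C@H:9]12` C4-C9 forms and N3-C7 forms, while the three-membered ring stays.

How high would one place the climb from the structures alone? The forecaster reasoned that the amide carbonyl stabilises the diazo unit and should push the barrier up somewhat. It thought the bent double bond of the small ring would need hardly any distortion, so the barrier was expected to be low. For the reaction energy the forecaster argued that two pi bonds would be traded for two sigma bonds and that the ring double bond should release its extra energy on saturation. It expected the lost conjugation of the amide with C4 to take back a part.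

What has to be fixed before a number means anything? The convention: what follows is electronic energy at ωB97M-V/def2-TZVP on geometries from B3LYP-D3(BJ)/def2-SVP in the gas phase wherever nothing else is named, with each barrier counted from the separated molecules. In that convention the saddle point, a ring of five reacting atoms, stands at a 12.0 kcal/mol barrier in electronic energy above the separated molecules at ωB97M-V/def2-TZVP//B3LYP-D3(BJ)/def2-SVP in the gas phase. On the height of this climb, the blind forecast of 10.0 kcal/mol for the barrier in electronic energy above the separated molecules at ωB97M-V/def2-TZVP//B3LYP-D3(BJ)/def2-SVP in the gas phase lies 2.0 kcal/mol under the calculated value and counts as a hit. The product side is reached with a reaction energy of -59.4 kcal/mol in electronic energy between the separate, relaxed molecules of the two sides at ωB97M-V/def2-TZVP//B3LYP-D3(BJ)/def2-SVP in the gas phase. The blind forecast of -52.0 kcal/mol for the reaction energy in electronic energy between the separate, relaxed molecules of the two sides at ωB97M-V/def2-TZVP//B3LYP-D3(BJ)/def2-SVP in the gas phase lies 7.4 kcal/mol over the calculated value.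

Which kind of energy is meant? With vibrations at rest counted in, the calculation has a 13.4 kcal/mol barrier in electronic energy with zero-point energy above the separated molecules at ωB97M-V/def2-TZVP//B3LYP-D3(BJ)/def2-SVP in the gas phase. Next comes a 12.7 kcal/mol barrier in enthalpy above the separated molecules at ωB97M-V/def2-TZVP//B3LYP-D3(BJ)/def2-SVP in the gas phase. The harmonic treatment then yields a 25.4 kcal/mol barrier in free energy (harmonic, 1 atm) above the separated molecules at ωB97M-V/def2-TZVP//B3LYP-D3(BJ)/def2-SVP in the gas phase. And if the softest vibrations are handled differently? That leaves a 25.8 kcal/mol barrier in free energy (low modes after Grimme, 1 atm) above the separated molecules at ωB97M-V/def2-TZVP//B3LYP-D3(BJ)/def2-SVP in the gas phase. The standard state of a free energy names the concentration or pressure at which every species is taken, one mole per litre being the usual choice for dissolved species. With that state the same saddle point shows a 23.9 kcal/mol barrier in free energy (low modes after Grimme, 1 M) above the separated molecules at ωB97M-V/def2-TZVP//B3LYP-D3(BJ)/def2-SVP in the gas phase.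

From where is the count taken? The two partners can form a complex ahead of the saddle point, and from there the calculation finds a 15.4 kcal/mol barrier in electronic energy above the complex of the two partners at ωB97M-V/def2-TZVP//B3LYP-D3(BJ)/def2-SVP in the gas phase.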